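How high is the barrier of the step `[CH2:9]=[CH:4][CH:7]=[CH2:1].CN(C)C(=O)C[CH:2]=[O:8]>>CN(C)C(=O)C[C@@H:2]1[CH2:9][CH:4]=[CH:7][CH2:1][O:8]1`, and how far does that number differ from level to level?

Two bonds form, C9-C2 and C1-O8. C9-C4 drops to a single bond, C7-C1 drops to a single bond, and C2-O8 drops to a single bond, while C4-C7 rises to a double bond. C2 is the aldehyde carbon, and a methylene links it to the dimethylamide group. The product holds a six-membered ring of O8, C2, C9, C4, C7 and C1, and the dimethylamide group stays outside that ring, one methylene away from C2.

As drawn, from left to right, this step is a hetero-Diels-Alder reaction of a diene with a heterodienophile.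

The saddle point and the minima on both sides were optimised at B3LYP-D3(BJ)/def2-SVP. At the saddle point the reacting atoms form a six-membered ring, and its shape is endo. Every other level is a single point on those geometries. What barrier does the geometry's own level give? What do the other levels give? How large is the shift from one to the other in each case?

The setting, unless another is named: electronic energy, B3LYP-D3(BJ)/def2-SVP, the gas phase, with a barrier measured from the separated molecules. For this step the calculation finds a 19.7 kcal/mol barrier in electronic energy above the separated molecules at B3LYP-D3(BJ)/def2-SVP in the gas phase. The first single point gives a 26.4 kcal/mol barrier in electronic energy above the separated molecules at B3LYP/6-31G(d)//B3LYP-D3(BJ)/def2-SVP in the gas phase. The second brings an 18.8 kcal/mol barrier in electronic energy above the separated molecules at B3LYP-D3(BJ)/6-31G(d)//B3LYP-D3(BJ)/def2-SVP in the gas phase. A third single point yields a 21.4 kcal/mol barrier in electronic energy above the separated molecules at M06-2X/6-31G(d)//B3LYP-D3(BJ)/def2-SVP in the gas phase. The fourth comes to a 25.1 kcal/mol barrier in electronic energy above the separated molecules at M06-2X/def2-TZVP//B3LYP-D3(BJ)/def2-SVP in the gas phase. The last of them has a 17.4 kcal/mol barrier in electronic energy above the separated molecules at PBE0-D3(BJ)/def2-SVP//B3LYP-D3(BJ)/def2-SVP in the gas phase.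

Now the reaction energies, in the same order of levels. The calculation assigns the step a -28.4 kcal/mol reaction energy in electronic energy between the separate, relaxed molecules of the two sides at B3LYP-D3(BJ)/def2-SVP in the gas phase. The first single point brings a -21.3 kcal/mol reaction energy in electronic energy between the separate, relaxed molecules of the two sides at B3LYP/6-31G(d)//B3LYP-D3(BJ)/def2-SVP in the gas phase. Then comes a -27.8 kcal/mol reaction energy in electronic energy between the separate, relaxed molecules of the two sides at B3LYP-D3(BJ)/6-31G(d)//B3LYP-D3(BJ)/def2-SVP in the gas phase. The third entry is a -34.4 kcal/mol reaction energy in electronic energy between the separate, relaxed molecules of the two sides at M06-2X/6-31G(d)//B3LYP-D3(BJ)/def2-SVP in the gas phase. The fourth is a -28.4 kcal/mol reaction energy in electronic energy between the separate, relaxed molecules of the two sides at M06-2X/def2-TZVP//B3LYP-D3(BJ)/def2-SVP in the gas phase. The step closes with a -37.0 kcal/mol reaction energy in electronic energy between the separate, relaxed molecules of the two sides at PBE0-D3(BJ)/def2-SVP//B3LYP-D3(BJ)/def2-SVP in the gas phase.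

What remains is the shift of each barrier against the geometry's own level. Going from B3LYP-D3(BJ)/def2-SVP to B3LYP/6-31G(d)//B3LYP-D3(BJ)/def2-SVP, in electronic energy in the gas phase, raises the barrier, counted from the separated molecules, by 6.7 kcal/mol. Next, going from B3LYP-D3(BJ)/def2-SVP to B3LYP-D3(BJ)/6-31G(d)//B3LYP-D3(BJ)/def2-SVP, in electronic energy in the gas phase, moves the barrier, counted from the separated molecules, by 0.9 kcal/mol: the two values count as about the same. In the third case, going from B3LYP-D3(BJ)/def2-SVP to M06-2X/6-31G(d)//B3LYP-D3(BJ)/def2-SVP, in electronic energy in the gas phase, raises the barrier, counted from the separated molecules, by 1.7 kcal/mol. In the fourth, going from B3LYP-D3(BJ)/def2-SVP to M06-2X/def2-TZVP//B3LYP-D3(BJ)/def2-SVP, in electronic energy in the gas phase, raises the barrier, counted from the separated molecules, by 5.4 kcal/mol. Finally, going from B3LYP-D3(BJ)/def2-SVP to PBE0-D3(BJ)/def2-SVP//B3LYP-D3(BJ)/def2-SVP, in electronic energy in the gas phase, lowers the barrier, counted from the separated molecules, by 2.3 kcal/mol.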